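A: Here is the step as drawn: `c1nc2cc(n(N)[c:6](c-2n1)[O-:3])NN.c1cc(ccc1[CH2:7][Br:4])F>>n1c2-c([c:6](n(N)c(c2)NN)[O:3][CH2:7]c2ccc(F)cc2)nc1.[Br-:4]`. The forecaster pictured O3 attacking C7 from the side opposite Br4.

B: What class of step is that?

A: The change drawn is a substitution of halide by an aryloxide.

B: And what can be read off the drawing?

A: In the substrate, O3 carries the formal negative charge and is bonded to the ring carbon C6. In the fluorobenzyl bromide, C7 is bonded to Br4 and to the fluorinated ring. Between the two sides, O3-C7 forms and C7-Br4 breaks.

B: How strong a nucleophile did the forecaster take O3 to be?

A: The forecaster reasoned that the charge on O3 would be shared with the ring system. The forecaster concluded that O3 would be softer and weaker than a simple alkoxide.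

B: And the height of the barrier?

A: The forecaster expected the anion and its polar partner to fall into an ion-dipole well. The electronic energy of the transition state should lie close to that of the separated species. Joining the two partners should then cost free energy through lost translational and rotational entropy. The forecaster inferred its barrier from those terms and from the stabilized nucleophile.

B: What shape did it give the transition state?

A: The forecaster expected a clearly exothermic reaction, since a strong carbon-oxygen bond would form and bromide would be a stable anion. The forecaster judged that the transition state should be fairly early. The C7-Br4 bond should be stretched only moderately, and the forming O3-C7 bond should remain long.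

B: Now the calculation. What stands behind its numbers?

A: Behind energies and coordinates stands OrbMol v2, which is a neural network potential. Throughout, barriers start from the isolated molecules, as gas-phase free energy (298 K, 1 atm, low modes treated after Grimme), unless said otherwise.

B: How high is the climb?

A: The computation yields a barrier of 18.5 kcal/mol. The blind guess of 11.0 kcal/mol for the barrier turned out 7.5 kcal/mol too low. A single initial conformer lies behind the barrier.

B: And the two sides of the step?

A: They carry a 13.5 kcal/mol reaction energy between the separated, relaxed molecules of both sides. On that measure and at this level the step is uphill, so the guess of a clearly exothermic reaction did not hold.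

B: What about the bonds at the saddle point?

A: GFN2-xTB provided both the charges and the Wiberg bond orders. The optimised structure has a bond order of 0.42 for O3-C7 at the saddle and a bond order of 0.33 for C7-Br4. Beside them stands a bond order of 1.30 for C6-O3.

B: Where does the charge go?

A: The substrate has given up charge at the transition state, and the fluorobenzyl bromide has taken up charge at the transition state.

B: Give me the geometry, oxygen side.

A: The product has O3-C7 at 1.45 Å at the path's end. The saddle point has O3-C7 measuring 1.89 Å at the saddle. The guess of 2.03 Å for O3-C7 turned out 0.14 Å too long.

B: And the bromine side?

A: The fluorobenzyl bromide has a C7-Br4 distance of 1.98 Å at the reactant end, and the saddle point has C7-Br4 measuring 2.67 Å at the saddle point. The forecast of 2.35 Å for C7-Br4 lay 0.32 Å too short. The potential was fitted to ωB97M-V with def2-TZVPD. In a polar solvent, which stabilises the halide ion, such an alkylation as a rule runs downhill; the uphill reaction energy holds for the gas phase.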